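I make molecules for a living, so I start with what hangs on the atoms that have to react. One partner is `COC(=O)[N-:5][N+:3](C)=[CH2:7]`. N5 carries the ester group and the formal negative charge, N3 carries a methyl group and the formal positive charge, and C7 is a methylene end, double-bonded to N3. The other partner is `Clc1cccc([C:9]#[CH:4])c1`. Its triple bond runs between C9, which bears the chlorophenyl ring, and C4, which bears one hydrogen.

N5 and C7 both have to bond to the triple bond, and the alkyne can lie two ways round. On the substituted carbon at nitrogen path, `COC(=O)[N-:5][N+:3](C)=[CH2:7].Clc1cccc([C:9]#[CH:4])c1>>COC(=O)[N:5]1[N:3](C)[CH2:7][CH:4]=[C:9]1c1cccc(Cl)c1`, C7-C4 and N5-C9 form. On the substituted carbon at carbon path, `COC(=O)[N-:5][N+:3](C)=[CH2:7].Clc1cccc([C:9]#[CH:4])c1>>COC(=O)[N:5]1[N:3](C)[CH2:7][C:9](c2cccc(Cl)c2)=[CH:4]1`, C7-C9 and N5-C4 form. On either path C7-N3 drops to a single bond, and C4-C9 goes from a triple to a double bond. Either product holds a five-membered ring. In `COC(=O)N1C(c2cccc(Cl)c2)=CCN1C` the chlorophenyl ring sits on the carbon next to the ester-bearing nitrogen. In `COC(=O)N1C=C(c2cccc(Cl)c2)CN1C` it sits on the carbon next to the methylene.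

The forecaster reasoned that N5 would be the electron-rich end and C7 the electron-poor end of their molecule. It reasoned that C4 would carry the larger orbital coefficients because the aryl ring should settle charge of either sign at C9. The forecaster expected the strongest interaction between N5 and C4, which would put C9 next to C7. The forecaster argued that the ester group and the aryl ring would get in each other's way if C9 were to bond to N5. The forecaster expected that the substituted carbon at carbon path would have the lower barrier.

The setting, unless another is named: electronic energy, ωB97M-V/def2-TZVP//B3LYP-D3(BJ)/def2-SVP, the gas phase, with a barrier measured from the separated molecules. The blind forecast that the substituted carbon at carbon path would have the lower barrier does not hold: the barrier in electronic energy above the separated molecules at ωB97M-V/def2-TZVP//B3LYP-D3(BJ)/def2-SVP in the gas phase on the substituted carbon at nitrogen path, 6.4 kcal/mol, and that on the substituted carbon at carbon path, 6.4 kcal/mol, are about the same.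

What do the two saddle points look like? Judging how far each new bond has come needs a yardstick: by bond order is meant the Wiberg bond order in the IAO basis, at B3LYP-D3(BJ)/def2-SVP. The optimised structure has C7-C4 at 2.15 Å and N5-C9 at 2.54 Å at the transition state of the substituted carbon at nitrogen path. In bonding terms, C7-C4 has covered 34% of the way to its product bond order, and N5-C9 has covered 15% of the way to its product bond order. At the transition state of the substituted carbon at nitrogen path, C7-C4 is further along than N5-C9.

Now the alkyne the other way round. Here the distances come out as C7-C9 at 2.39 Å and N5-C4 at 2.12 Å at the transition state of the substituted carbon at carbon path. In bonding terms, C7-C9 has covered 23% of the way to its product bond order, and N5-C4 has covered 28% of the way to its product bond order. N5-C4 and C7-C9 are about equally far along at the transition state of the substituted carbon at carbon path. Set side by side, the transition state is early in both paths.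

Back to the heights of the two saddle points. The barrier in electronic energy above the separated molecules at ωB97M-V/def2-TZVP//B3LYP-D3(BJ)/def2-SVP in the gas phase of the substituted carbon at carbon path and that of the substituted carbon at nitrogen path lie 0.0 kcal/mol apart, which counts as about the same. The substituted carbon at carbon path and the substituted carbon at nitrogen path lie too close to name a winner.

Now the two rings as made. The reaction energy in electronic energy between the separate, relaxed molecules of the two sides at ωB97M-V/def2-TZVP//B3LYP-D3(BJ)/def2-SVP in the gas phase on the substituted carbon at nitrogen path, -65.7 kcal/mol, is higher than that on the substituted carbon at carbon path, -68.0 kcal/mol.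

One further pair of barriers can be set beside the pair already given: the barrier in electronic energy above the separated molecules at B3LYP-D3(BJ)/def2-SVP in the gas phase on the substituted carbon at carbon path, 1.3 kcal/mol, is higher than that on the substituted carbon at nitrogen path, -1.0 kcal/mol.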